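`CC(=O)/[CH:4]=[CH:9]/[CH:2]=[CH2:7].COCC[CH:5]=[O:3]`

The ring of reacting atoms at the saddle point has six members, C4, C9, C2, C7, O3 and C5, and they belong to the step `CC(=O)/[CH:4]=[CH:9]/[CH:2]=[CH2:7].COCC[CH:5]=[O:3]>>COCC[C@@H:5]1[C@@H:4](C(C)=O)[CH:9]=[CH:2][CH2:7][O:3]1`. The step drawn here, read from left to right, is a hetero-Diels-Alder reaction of a diene with a heterodienophile. Read from the drawing, the chain of C4, C9, C2 and C7 in `[CH2:7]=[CH:2]/[CH:9]=[CH:4]/C(C)=O` carries its two double bonds at C4-C9 and C2-C7, and the carbonyl group of `COCC[CH:5]=[O:3]` supplies C5 and O3. Two bonds form, C4-C5 and C7-O3. C4-C9 and C2-C7 each drop to a single bond, C5-O3 drops to a single bond, and C9-C2 rises to a double bond.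

The saddle point and the minima on both sides were optimised at B3LYP-D3(BJ)/def2-SVP, with gas phase as the medium. The saddle point found there is exo and s-trans, with the oxygen of the non-reacting carbonyl group on C4 on the side of its bond to C4 away from the double bond C4-C9. Every other level in this discussion is a single point on those same structures, and the comparison covers energies on those structures alone. How high does this saddle point stand, and how far does that number depend on the level? What does the dispersion term contribute? And what is the reaction energy at each of these levels?

Energies are given in electronic energy at B3LYP-D3(BJ)/def2-SVP in the gas phase and a barrier is counted from the separated molecules, unless something else is named. For the dispersion term, at B3LYP-D3(BJ)/def2-SVP, in electronic energy, the D3(BJ) dispersion term lowers the barrier, counted from the separated molecules, by 9.7 kcal/mol. Two single-point levels remain, and they share a functional while differing in basis set. For the first of them, from B3LYP-D3(BJ)/def2-SVP to M06-2X/6-311+G(d,p)//B3LYP-D3(BJ)/def2-SVP the barrier, counted from the separated molecules, rises by 3.5 kcal/mol; both barriers are in electronic energy in the gas phase. For the second, from B3LYP-D3(BJ)/def2-SVP to M06-2X/def2-TZVP//B3LYP-D3(BJ)/def2-SVP the barrier, counted from the separated molecules, rises by 4.4 kcal/mol; both barriers are in electronic energy in the gas phase.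

The barriers themselves now come in the same order of levels. The saddle point carries a barrier of 22.1 kcal/mol in electronic energy above the separated molecules at B3LYP-D3(BJ)/def2-SVP in the gas phase. Next in the order comes a barrier of 31.8 kcal/mol in electronic energy above the separated molecules at B3LYP/def2-SVP//B3LYP-D3(BJ)/def2-SVP in the gas phase. The first of the two remaining single points gives a barrier of 25.6 kcal/mol in electronic energy above the separated molecules at M06-2X/6-311+G(d,p)//B3LYP-D3(BJ)/def2-SVP in the gas phase. The second gives a barrier of 26.5 kcal/mol in electronic energy above the separated molecules at M06-2X/def2-TZVP//B3LYP-D3(BJ)/def2-SVP in the gas phase.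

Now the reaction energies, taken in that order again. The step from the two starting molecules to `COCC[C@H]1OCC=C[C@@H]1C(C)=O` has a reaction energy that comes to -21.7 kcal/mol in electronic energy between the separate, relaxed molecules of the two sides at B3LYP-D3(BJ)/def2-SVP in the gas phase. Next in the order stands a reaction energy that comes to -11.9 kcal/mol in electronic energy between the separate, relaxed molecules of the two sides at B3LYP/def2-SVP//B3LYP-D3(BJ)/def2-SVP in the gas phase. The first of the two remaining single points gives a reaction energy that comes to -23.6 kcal/mol in electronic energy between the separate, relaxed molecules of the two sides at M06-2X/6-311+G(d,p)//B3LYP-D3(BJ)/def2-SVP in the gas phase. The second gives a reaction energy that comes to -22.2 kcal/mol in electronic energy between the separate, relaxed molecules of the two sides at M06-2X/def2-TZVP//B3LYP-D3(BJ)/def2-SVP in the gas phase.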